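`FC(F)(c1ccncc1[C@H](O[C:4](=[O:6])[N:2]([CH2:5][CH3:3])[CH2:7][CH3:1])c1c2ccccc2ccc1)F`

The part that moves is the bond C4-N2, which ties the carbonyl carbon to the nitrogen in this molecule.

`FC(F)(c1ccncc1[C@H](O[C:4](=[O:6])[N:2]([CH2:5][CH3:3])[CH2:7][CH3:1])c1c2ccccc2ccc1)F`

The motion is a rotation around the carbon-nitrogen bond in a carbamate. On the carbon end of that bond sit the carbonyl oxygen O6 and another oxygen, which leads away to a stereocentre. That stereocentre holds a naphthalene ring and a pyridine ring. The naphthalene ring joins through a carbon next to the ring fusion, and the pyridine ring carries a trifluoromethyl group on the carbon beside the point of attachment. On the nitrogen end sit C5 and C7, each the first carbon of an ethyl group, with C3 and C1 as the ends of those groups. Neither ethyl group carries a branch.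

The neural network potential OrbMol v2 produced both geometries and energies. The drawing leaves several things open. Which ethyl group faces O6 at each end of the motion? Does N2 stay flat on the way, or does it fold? Does the bond C4-N2 stretch at the top of the path? Do the ethyl groups hold still while it turns? And how tall is the barrier?

Read the shape point by point, before the turn, at the saddle point, after the turn. Take the ethyl groups first. C7 and C5 trade places: C7 is on the side of O6 before the turn, C5 after the turn. The dihedral angle O6-C4-N2-C5 reads 74° at the saddle point, against about 175° before the turn and about 0° after the turn, and the dihedral angle O6-C4-N2-C7 runs from about 5° through -57° in the transition state to about 170°. At the transition state C7 and C5 straddle the carbonyl plane and lean toward O6.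

Now the atoms of the moving bond. Before the turn C4-N2 is 1.35 Å, at the transition state 1.41 Å, after the turn 1.35 Å. C4-O6 is 1.21 Å before the turn, 1.20 Å in the transition structure and 1.21 Å after the turn. The folding question comes next. The sum of the three bond angles at N2 reads about 340° at the transition state, against 360° before the turn and 359° after the turn.

The ethyl chains have their own answer to give. C5-N2 turns as well on the way, and the dihedral angle C3-C5-N2-C7 moves from about 85° through -171° in the transition structure to about -90°. A turn about N2-C7 comes with the motion, and at the saddle point the torsion C5-N2-C7-C1 comes to -54°; it is about -100° before the turn and about -85° after the turn.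

The potential was trained to match ωB97M-V with def2-TZVPD. The energies of this path come next. Numbers mean gas-phase electronic energy, measured from the first minimum, unless noted. The path crosses a 15.1 kcal/mol barrier in electronic energy. The path began from a single initial conformer. The same path gives 15.2 kcal/mol as the free energy of activation at 298 K (low modes treated after Grimme). The end lies at 0.5 kcal/mol in electronic energy against the start, which counts as level, and the free energy of the step at 298 K comes to 0.2 kcal/mol. Only one of the two paths over the top was calculated.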